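`CC[O:6][C@:9]1(CN(C)C(C)=O)[N:3]=[N:4]1>>CC[O:6][C:9]CN(C)C(C)=O.[N:3]#[N:4]`

`CC[O:6][C@@:9]1(COC(C)(C)C)[N:3]=[N:4]1>>CC[O:6][C:9]COC(C)(C)C.[N:3]#[N:4]`

As drawn, from left to right, either reaction is a loss of dinitrogen from a diazirine to a carbene.

One group separates the two structures: the substituent on the methylene carbon attached to C9. In the acetyl(methyl)amino member that substituent is joined through a nitrogen atom that also bears a methyl group and an acetyl group; in the tert-butoxy member it is joined through an oxygen atom that bears a tert-butyl group. Everything else is shared. Each molecule has a three-membered ring of C9, N3 and N4, with a double bond drawn between N3 and N4. C9 is the ring's one carbon, and outside the ring it carries two substituents: an ethoxy group, attached through O6, and that methylene carbon. In both reactions C9-N3 and C9-N4 break, and no new bond forms. N3-N4 is drawn as a triple bond on the product side. The changed group touches no reacting atom itself: it sits on the methylene carbon, next to C9. Each reaction gives dinitrogen, made of N3 and N4, and an open chain in which C9 is bonded to O6 and the methylene carbon, with the changed group still in place.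

Gaps of 1.0 kcal/mol or less are left uncalled; the barriers are told in electronic energy, in the gas phase; either member's barrier starts from the reactant at its lowest located minimum; one set of geometries, from B3LYP-D3(BJ)/def2-SVP, serves both levels.

At B3LYP/def2-SVP one finds a barrier of 26.4 kcal/mol for the acetyl(methyl)amino member and of 25.0 kcal/mol for the tert-butoxy member; between the two lies a gap of 1.4 kcal/mol, the tert-butoxy member being the lower.

For the acetyl(methyl)amino member the barrier at B3LYP-D3(BJ)/def2-SVP is 26.9 kcal/mol, for the tert-butoxy member it is 25.6 kcal/mol: the tert-butoxy member has the lower one, by 1.3 kcal/mol.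

The acetyl(methyl)amino member's barrier moves by +0.5 kcal/mol from B3LYP/def2-SVP to B3LYP-D3(BJ)/def2-SVP, the tert-butoxy member's by +0.6 kcal/mol: the gap (the tert-butoxy member's barrier less the acetyl(methyl)amino member's) goes from -1.4 kcal/mol to -1.3 kcal/mol and so moves by 0.1 kcal/mol.

With 102 pairs of 78 reactions of this class counted, the same change of level moves a barrier by 0.5 kcal/mol in the median and a pair's gap by 0.4 kcal/mol, sizes without sign; eight of ten gaps move by 0.7 kcal/mol or less; where the gap is called at B3LYP/def2-SVP, in 61 pairs, the order holds at B3LYP-D3(BJ)/def2-SVP in 55, turns in none and is too close to call in 6; this pair is among those counted.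

Turning to a further pair of the class, what the gap is at B3LYP/def2-SVP serves as the estimate at B3LYP-D3(BJ)/def2-SVP, and 0.7 kcal/mol is what eight of ten keep within; a barrier by itself moves by 0.5 kcal/mol in the median, more than a gap (0.4 kcal/mol) but less than twice as far; the 0.7 kcal/mol comes from the spread of the gaps' moves and holds nothing of the error of either level.

This pair's gap moves by 0.1 kcal/mol, within the 0.7 kcal/mol that eight of ten keep; the pair's order holds: the tert-butoxy member has the lower barrier at B3LYP/def2-SVP and at B3LYP-D3(BJ)/def2-SVP.

How often such an estimate holds was counted on some computed cases of the class; for further cases it may hold less often.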